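`N[c:7]1[cH:6][c:2](O)[nH:8][cH:5]1`

Which of C2-C5, C2-C6, N8-C2, C7-C6 and C7-C5 has to be made, and which has to be broken, in `N[c:7]1[cH:6][c:2](O)[nH:8][cH:5]1>>N[C:7]1=[CH:6][C:2]2(O)[CH:5]1[NH:8]2`?

In this step a carbon-carbon bond forms, an aromatic carbon-carbon bond becomes a double bond, two aromatic carbon-carbon bonds become single bonds and two aromatic carbon-nitrogen bonds become single bonds; the steps of its class, steps that start from one molecule, taken from two public data sets and computed anew, all share this pattern of bonds between the same elements. The class takes in which changing bonds share an atom and leaves out all else in a structure; in size the members go up to 9 non-hydrogen atoms.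

What is the starting molecule? It is a pyrrole, an aromatic five-membered ring of four carbons and one nitrogen. The ring runs C7, C6, C2, N8, C5 and back to C7. C2 carries a hydroxy group, C7 an amino group, and N8, C6 and C5 one hydrogen each.

Which atoms have to meet? C2 and C5 are both bonded to N8 and share no bond in the reactant. C2-C5 forms across the ring, and no bond breaks as drawn.

What becomes of the other ring bonds? C7-C6 rises to a double bond. C2-C6 drops to a single bond, N8-C2 drops to a single bond, and C7-C5 drops to a single bond.

What is new in the product? In `N[C:7]1=[CH:6][C:2]2(O)[NH:8][CH:5]12` a three-membered ring of C2, C5 and N8 shares the C2-C5 edge with a four-membered ring of C2, C6, C7 and C5. C2 now bears four non-hydrogen neighbours, one of them the hydroxy oxygen. C5 is a ring-fusion carbon with one hydrogen, and the amino group stands on the double bond at C7.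

Both barriers are electronic energies in the gas phase, counted from the minimum at the reactant end of the path, on geometries from B3LYP-D3(BJ)/def2-SVP. At B3LYP-D3(BJ)/def2-SVP this step's barrier is 88.8 kcal/mol, at ωB97M-V/def2-TZVP 85.3 kcal/mol: a move by -3.5 kcal/mol. Among the 60 steps of its class computed alike the median move is -2.7 kcal/mol; between -3.5 kcal/mol and -1.8 kcal/mol lie eight of ten: this step lies at the lower edge of that span. What carries over to a next step computed alike is the barrier at B3LYP-D3(BJ)/def2-SVP plus the class's median, with an allowance of 0.9 kcal/mol, as an estimate of the barrier at ωB97M-V/def2-TZVP: in the class itself that held for eight of ten or more of the steps. With nothing added this step's barriers at B3LYP-D3(BJ)/def2-SVP and at ωB97M-V/def2-TZVP lie 3.5 kcal/mol apart; with the median added the sum reads 86.1 kcal/mol and misses by 0.8 kcal/mol: within the allowance. This step is one of the 60 steps counted.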